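In `COc1ccccc1[CH2:8][CH2:7][S@@:4](C)=[O:6]>>COc1ccccc1[CH:8]=[CH2:7].C[S:4][OH:6]`, which bonds are made and broken, and how does the barrier of this step stand among the steps of its class?

The step drawn here, read from left to right, is a sulfoxide syn elimination.

The bond to be made is H8-O6, and the bonds to be broken are H8-C8 and C7-S4; C8-C7 rises to a double bond. The reactant `COc1ccccc1[CH2:8][CH2:7][S@@:4](C)=[O:6]` is a methyl sulfoxide on a two-carbon chain that ends in a benzene ring. S4 carries three groups as drawn, namely the methyl group, O6 and C7, and it is a stereocentre. C7 is a methylene carbon joined to S4 and C8. C8 is a second methylene carbon, joined to C7 and to the benzene ring, and H8 is one of its two hydrogens. The ring bears a methoxy group on the carbon next to the one that holds C8; this group and the methyl group on S4 keep their bonds in the step as drawn. O6 is bonded to S4 alone in the reactant, and it is the atom that receives H8. One molecule gives two, `[CH2:7]=[CH:8]c1ccccc1OC` and `C[S:4][OH:6]`. The alkene `[CH2:7]=[CH:8]c1ccccc1OC` has the new double bond C8-C7, with C7 now a terminal methylene and C8 holding one hydrogen and the ring. In the small molecule `C[S:4][OH:6]`, S4 holds the methyl group and O6, O6 bears the former H8, and the sulfur-oxygen bond is drawn single.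

Gas phase, electronic energies, barriers from the reactant at its lowest located minimum; the geometries come from B3LYP-D3(BJ)/def2-SVP. This step's barrier is 34.7 kcal/mol at M06-2X/def2-TZVP and 36.6 kcal/mol at ωB97M-V/def2-TZVP: it moves by +1.9 kcal/mol. The 48 steps of its class computed alike show +1.6 kcal/mol in the median for that change, eight of ten between +1.1 kcal/mol and +1.8 kcal/mol: this step lies over the upper end of that span. A next step of this class computed alike: its barrier at M06-2X/def2-TZVP plus the class's median, give or take 0.5 kcal/mol, is what to expect at ωB97M-V/def2-TZVP: it held in eight of ten or more of these steps. For this step too the sum came within the allowance: 36.3 kcal/mol, 0.3 kcal/mol from its barrier at ωB97M-V/def2-TZVP; the allowance is the longer of the span's two sides, so a step beyond the span's nearer end can still lie within the allowance; without the median added the miss is 1.9 kcal/mol; this step is one of the 48 steps counted.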